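In `C[C:6](C[CH2:8][OH:2])=[O:9]>>C[CH:6](C[CH:8]=[O:2])[OH:9]` you have to make C6-H8 and O9-H2 and break C8-H8 and O2-H2. The steps classed with this one are steps that start from one molecule, taken from two public data sets and computed anew; they share one pattern of bonds with it: a carbon-hydrogen bond forms, a hydrogen-oxygen bond forms, a carbon-hydrogen bond breaks, a hydrogen-oxygen bond breaks, a carbon-oxygen single bond becomes a double bond and a carbon-oxygen double bond becomes a single bond. Membership goes by the changing bonds and by which of them share an atom, not by what else the molecule bears; the largest member has 10 non-hydrogen atoms.

What are you looking at? The reactant is a hydroxy ketone on a chain of four carbons. C6 is the ketone carbon: it bears a methyl group and a methylene group and has its double bond to O9. That methylene group links C6 to C8, and C8 is the alcohol carbon: it bears two hydrogens, H8 among them, and O2, which carries H2. Where do the two reacting hydrogens go? H8 passes from carbon to carbon, from C8 to C6, and H2 passes from oxygen to oxygen, from O2 to O9. And the carbon-oxygen bonds? C8-O2 rises to a double bond, and C6-O9 drops to a single bond. At the saddle point, you can trace the reacting atoms C6, H8, C8, O2, H2 and O9 as a ring of six atoms. The product is a hydroxy aldehyde: C8 is now the aldehyde carbon with one hydrogen on it, and C6 is an alcohol carbon bearing the former H8 and O9, with the former H2 on O9.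

Gas phase, electronic energies, barriers from the minimum at the reactant end of the path; the geometries come from B3LYP-D3(BJ)/def2-SVP. -0.1 kcal/mol: by so much this step's barrier moves from M06-2X/def2-TZVP, 59.9 kcal/mol, to ωB97M-V/def2-TZVP, 59.8 kcal/mol. In its class, 80 steps computed alike, the same change comes to -0.9 kcal/mol in the median and to between -1.5 kcal/mol and -0.3 kcal/mol in eight of ten: this step lies over the upper end of that span. To estimate the barrier at ωB97M-V/def2-TZVP of a next step computed alike, take its barrier at M06-2X/def2-TZVP, add the median of the class and keep 0.6 kcal/mol as allowance; eight of ten or more of the counted steps lay inside. If nothing is added, this step's barrier at M06-2X/def2-TZVP is 0.1 kcal/mol off the one at ωB97M-V/def2-TZVP; the class's median added gives a sum of 59.0 kcal/mol, 0.8 kcal/mol away: outside the allowance; here the barrier at M06-2X/def2-TZVP taken as it is lies nearer than the sum. This step belongs to the 80 steps counted.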